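The reactant `N[C:3]1=[C:5]([OH:2])[CH2:8]N=N1` is a five-membered ring. In it C3 carries an amino group and is joined to a ring nitrogen of the azo unit. Its neighbour C5 carries the hydroxyl oxygen O2. The methylene carbon C8 sits between C5 and the other azo nitrogen. In the product `[H]/[O+:2]=[C-:5]\[C:3]1(N)[CH2:8]N=N1` the methylene carbon is attached to C3, the ring has four atoms, and C5 stands outside it, bonded only to C3 and to O2. As drawn, C5 bears a formal negative charge and O2 a formal positive one. Two bonds carry the rearrangement: C8-C3 forms and C8-C5 breaks. The three reacting carbon atoms make up a three-membered ring at the transition state.

What would one expect from these structures alone? The forecaster reasoned that the product should cost a great deal of energy, since a four-membered ring with an azo linkage would be created along with a carbene-like carbon. The forecaster argued that the lone pairs of the amino and hydroxyl groups would soften this cost and would leave the step a steep climb. On that reasoning the transition state was expected to look like the product and therefore to be late. For the sequence, the forecaster thought that the old bond of a migrating group should loosen while the new bond would still be long. It reasoned that nothing in the structures should give a hidden intermediate, so that a single migration through a single transition state was expected. The forecaster reasoned that the barrier would lie above those of common ring rearrangements and tautomerisations.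

Two conventions are needed to follow the path. For the energies, barriers are counted from the minimum at the reactant end of the path; unless something else is named they are given in electronic energy, in the gas phase, at B3LYP-D3(BJ)/def2-SVP. For the bonding, by bond order is meant the Wiberg bond order in the IAO basis, by charge the IAO charge.

The place to look near the reactant end is the methylene carbon and its two partners: 24% into the stretch of the path in which the bonds change, the electronic energy at B3LYP-D3(BJ)/def2-SVP in the gas phase stands at 57.3 kcal/mol above the minimum at the reactant end of the path; C8-C3 is 2.17 Å long (bond order 0.07), C8-C5 is 1.82 Å long (0.76).

How high does the energy go from there? At the top the calculation gives a barrier of 89.1 kcal/mol in electronic energy above the minimum at the reactant end of the path at B3LYP-D3(BJ)/def2-SVP in the gas phase. A single-point refinement on the same geometry gives a barrier of 84.0 kcal/mol in electronic energy above the minimum at the reactant end of the path at ωB97M-V/def2-TZVP//B3LYP-D3(BJ)/def2-SVP in the gas phase. On the height of the climb, the blind forecast of 55.0 kcal/mol for the barrier in electronic energy above the minimum at the reactant end of the path at B3LYP-D3(BJ)/def2-SVP in the gas phase came out 34.1 kcal/mol too low.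

Where on the path does this maximum stand? According to the calculation, the transition state comes at 72% of the stretch of the path in which the bonds change. On its position, the blind forecast that the transition state would be late holds: judged by how far the bond changes have come, the transition state is late.

The next matter is how the two bond changes are spaced along the path. The calculation finds that C8-C5 is half changed at 44% of the stretch of the path in which the bonds change, and that C8-C3 is half changed at 66% of that stretch. On the sequence, the blind forecast that C8-C5 would change before C8-C3 along the path holds: along the path C8-C3 lags behind C8-C5.

Is there any break in the course of the migration? On the shape of the profile, the forecast that the path would run in one stage holds: the path runs in one stage.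

What remains is the product end, where the four-membered ring and the exocyclic carbon are to be inspected: 99% into the stretch of the path in which the bonds change, the electronic energy at B3LYP-D3(BJ)/def2-SVP in the gas phase stands at 80.8 kcal/mol above the minimum at the reactant end of the path; C8-C3 is 1.59 Å long (bond order 0.90), C8-C5 is 2.32 Å long (0.07).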